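How high is the barrier that this ring must cross when it starts to fold? The answer begins with the drawing. `[H]/N=[C:5](\N)[C@H:7]1[C@@H:1]([OH:2])[C@@H:3]([NH:6]C(=O)CN2CCC[C@H](NC(=O)OC(C)(C)C)C2=O)[CH2:9][CH2:4][CH2:8]1` OrbMol v2 (a neural network potential) produced geometries and energies. The drawing holds a saturated carbocycle whose bonds run C3-C9, C9-C4, C4-C8, C8-C7, C7-C1 and C1-C3, and these ring atoms are the ones that move. C9, C4 and C8 carry hydrogens alone and form an unbranched stretch of methylene groups. The remaining ring atoms form a neighbouring row, each with a substituent. C1 holds the hydroxyl group O2 and sits between C3 and C7. C7 holds C5, the central carbon of an amidine. C3 holds N6, the nitrogen of an amide, and from there a carbonyl and a methylene group lead to a lactam ring, which itself bears a carbamate with a tertiary butyl group. That arm lies outside the moving part and travels along with C3. No bond forms or breaks in this step, and the same drawing serves for start and end. The drawing fixes the configuration at C1, C3 and C7, yet it leaves the shape of the ring open. Which of the groups on C1, C3 and C7 stand along the ring's axis, and which lie around its rim? What shape does the ring hold at the end of this step? How far above the start does that end form lie, and how much of a climb remains for the return? The motion is a cyclohexane ring moving out of its chair. N6 on C3 is equatorial, C5 on C7 is equatorial and O2 on C1 is axial in the starting chair. A chair with an axial group need not be the lower of the ring's two chairs. The ring starts as a chair and ends as a twist-boat. The total pucker of the ring goes from 0.58 Å in the chair to 0.58 Å in the transition state and to 0.77 Å in the twist-boat. Counting starts at the starting minimum, in gas-phase electronic energy. On this scale the path crosses a saddle point 11.1 kcal/mol above the start. The barrier is that of a single initial conformer. Counted from the start, the final form is 7.7 kcal/mol higher. The potential imitates ωB97M-V/def2-TZVPD. The ring then faces a barrier of 3.4 kcal/mol for the way back. The other chair lies beyond this step and was not calculated.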